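Exam question: follow the step `C/[N+:3]([CH2-:6])=[CH:7]\[C:9](C)=[O:2].FC(F)(F)[C:5]#[CH:10]>>C[N:3]1[CH2:6][C:5](C(F)(F)F)=[CH:10][C@@H:7]1[C:9](C)=[O:2]` from its reactant end to its product end, and state where its transition state lies and how high its barrier is.

At the reactant end stand two separate molecules. One of them, `C/[N+:3]([CH2-:6])=[CH:7]\[C:9](C)=[O:2]`, has a formal positive charge on N3 and a formal negative charge on C6, a methylene carbon bonded to N3. N3 also carries a methyl group and a double bond to C7. C7 carries a hydrogen and the carbonyl carbon C9, whose oxygen is O2 and whose remaining substituent is a methyl group. The other molecule, `FC(F)(F)[C:5]#[CH:10]`, has a triple bond between C5 and C10, with the trifluoromethyl group on C5 and a hydrogen on C10.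

As drawn, from left to right, this step is a 1,3-dipolar cycloaddition of an azomethine ylide to an alkyne.

Reading across the arrow, two bonds form: C7-C10 and C6-C5. So C6 becomes bonded to the carbon with the trifluoromethyl group, and C7 to the carbon with the hydrogen. The product `C[C:9](=[O:2])[C@H:7]1[CH:10]=[C:5](C(F)(F)F)[CH2:6][N:3]1C` holds a five-membered ring with one nitrogen atom in it. C10-C5 is drawn there as a double bond, C7-N3 has dropped to a single bond, and the carbonyl group stands outside the ring on C7.

Two conventions hold for the numbers that come. Charges are IAO charges and bond orders are Wiberg bond orders in the IAO basis. What follows is electronic energy at B3LYP-D3(BJ)/def2-SVP in the gas phase, with each barrier counted from the complex of the two partners, wherever nothing else is named.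

The atoms to watch are C7 and C10 in one pair, C6 and C5 in the other. Once 25% of the stretch of the path in which the bonds change lies behind, the electronic energy at B3LYP-D3(BJ)/def2-SVP in the gas phase has come to 4.2 kcal/mol above the complex of the two partners; C7-C10 measures 2.61 Å (bond order 0.14), C6-C5 measures 2.53 Å (0.14).

Where does the transition state lie? The transition state lies at 33% of the stretch of the path in which the bonds change.

How high is the barrier? The calculation gives a 4.5 kcal/mol barrier above the complex of the two partners, in electronic energy at B3LYP-D3(BJ)/def2-SVP in the gas phase. Beside it stands a 4.6 kcal/mol barrier above the complex of the two partners, in electronic energy at ωB97M-V/def2-TZVP//B3LYP-D3(BJ)/def2-SVP in the gas phase.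

How far have the bond changes come at the transition state? Judged by how far the bond changes have come at the transition state, 20% on average (under 40% early, over 60% late), the transition state is early; the per cent of the stretch says where it lies on the way, which is another measure.

The transition state has the s-cis shape: the oxygen O2 of the non-reacting carbonyl group on C7 stands on the same side of its bond to C7 as the double bond C7-N3. The path has a single stage.

The same two pairs of atoms, C7 with C10 and C6 with C5, are the ones to read on the product side of the transition state. Once 73% of the stretch of the path in which the bonds change lies behind, the electronic energy at B3LYP-D3(BJ)/def2-SVP in the gas phase has come to 22.9 kcal/mol below the complex of the two partners; C7-C10 measures 2.04 Å (bond order 0.68), C6-C5 measures 1.72 Å (0.85).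

At 73% of that stretch the path is not yet at its end: the energy there lies 44.6 kcal/mol above the minimum at the product end of the path. The step as a whole has a reaction energy of -67.5 kcal/mol between the minima at the two ends of the path, in electronic energy at B3LYP-D3(BJ)/def2-SVP in the gas phase.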